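`COc1cccc([S@@:2](=O)[O:4][CH2:8][CH:6]=[CH2:9])c1>>COc1cccc([S:2](=O)([CH2:9][CH:6]=[CH2:8])=[O:4])c1`

`CC[S@@:2](=O)[O:4][CH2:8][CH:6]=[CH2:9]>>CC[S:2](=O)([CH2:9][CH:6]=[CH2:8])=[O:4]`

Each of the two reactions drawn here, read from left to right, is a [2,3] rearrangement of an allyl sulfinate to an allyl sulfone.

The one change between the two structures is the group on S2: a benzene ring with a methoxy group at the meta position in the 3-methoxyphenyl member, an ethyl group in the ethyl member. Each reactant is an allyl sulfinate. S2 carries the changed group, a terminal oxygen drawn with a double bond, and O4, and O4 leads on to the allyl chain C8, C6, C9, with its double bond between C6 and C9. In both members C9-S2 forms and C8-O4 breaks. C9-C6 drops to a single bond and C6-C8 rises to a double bond. O4-S2 rises to a double bond, and O4 stays on sulfur as a terminal oxygen. The reacting atoms S2, O4, C8, C6 and C9 form a ring of five atoms in the transition state. The changed group is bonded directly to S2, an atom that gains a bond: through a ring carbon in the 3-methoxyphenyl member, with the methoxy group further off on that ring, and through a methylene carbon in the ethyl member. The products are the allyl sulfones, 3-methoxyphenyl allyl sulfone and ethyl allyl sulfone, with the chain bound to S2 through C9 and its double bond now between C6 and C8.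

For either member a barrier is the height above the reactant at its lowest located minimum; each structure is optimised at B3LYP-D3(BJ)/def2-SVP, and the harmonic frequencies are computed on it at the same level; the level and the medium stay the same throughout: B3LYP-D3(BJ)/def2-SVP, in the gas phase; two barriers that lie 1.0 kcal/mol or less apart count as too close to call; for the free energies every molecule counts as an ideal gas at 1 atm and 298.15 K. The 3-methoxyphenyl member comes to a barrier of 33.6 kcal/mol in electronic energy, the ethyl member to one of 34.8 kcal/mol; the gap is 1.2 kcal/mol, and the lower barrier is the 3-methoxyphenyl member's. The barriers in free energy are 34.4 kcal/mol for the 3-methoxyphenyl member and 34.5 kcal/mol for the ethyl member, a gap of 0.1 kcal/mol: too close to call. From electronic energy to free energy the 3-methoxyphenyl member's barrier moves by +0.8 kcal/mol and the ethyl member's by -0.3 kcal/mol; the gap between the two, counted as the ethyl member's barrier less the 3-methoxyphenyl member's, changes from +1.2 kcal/mol to +0.1 kcal/mol, by 1.1 kcal/mol. For the 69 pairs counted in this class, which 54 reactions make up, a barrier's move has a median size of 0.6 kcal/mol, a gap's move one of 0.7 kcal/mol, and eight of ten gaps move by no more than 1.3 kcal/mol; where the gap is called in electronic energy, in 43 pairs, the order holds in free energy in 26, turns in none and is too close to call in 17; this pair is among those counted. If a further pair of this class is in question, what the gap is in electronic energy serves as the estimate in free energy, and eight of ten stay within 1.3 kcal/mol of that; the barriers themselves move no further in this class: 0.6 kcal/mol in the median against 0.7 kcal/mol; the 1.3 kcal/mol comes from the spread of the gaps' moves and says nothing of the error of the harmonic treatment. The gap of this pair moves by 1.1 kcal/mol, which lies within the 1.3 kcal/mol that covers eight cases of ten; the 3-methoxyphenyl member has the lower barrier in electronic energy; in free energy the two are too close to call.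

How often such an estimate holds was counted on some computed cases of the class; for further cases it may hold less often.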